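In `C[C:1](=O)[O:4]/[C:2](C)=[N:7]/c1cccc(Cl)c1>>C[C:1](=O)[N:7](c1cccc(Cl)c1)[C:2](C)=[O:4]`, N7-C1 forms. O4-C1 breaks in the same step. The step drawn here, read from left to right, is a Mumm rearrangement. The reactant, `C[C:1](=O)[O:4]/[C:2](C)=[N:7]/c1cccc(Cl)c1`, is a neutral molecule, and its reacting atoms lie along the open chain C1, O4, C2, N7. C1 is an acyl carbon: it bears a methyl group and a doubly bonded oxygen, and its remaining single bond goes to O4. O4 has two single bonds, to C1 and to C2, and so bridges the acetyl group and C2. C2 bears a second methyl group, the single bond to O4 and a double bond to N7. N7 has that double bond and a single bond to an aryl ring, a six-membered benzene ring that carries a chlorine atom meta to the point of attachment. In the reactant, N7 and C1 are joined only through O4 and C2. Four bonds change among these four atoms. N7-C1 is the new bond and O4-C1 is lost, which transfers the acetyl group from oxygen to nitrogen. C2-O4 rises to a double bond, and C2-N7 drops to a single bond. Both methyl groups, the doubly bonded oxygen on C1 and the aryl ring stay as drawn, and no hydrogen atom is transferred. The product, `C[C:1](=O)[N:7]([C:2](C)=[O:4])c1cccc(Cl)c1`, is an isomer of the reactant: N7 now carries three carbon substituents, namely C1, C2 and the aryl ring, and C2 is a new carbonyl carbon with O4 as its oxygen, which gives an imide with two acetyl groups on one nitrogen. On geometries from B3LYP-D3(BJ)/def2-SVP throughout: electronic energies in the gas phase, with barriers from the reactant at its lowest located minimum. At B3LYP-D3(BJ)/def2-SVP this step's barrier is 17.7 kcal/mol, at B3LYP-D3(BJ)/def2-TZVP 17.8 kcal/mol: a move by +0.1 kcal/mol. Its class, 110 steps computed alike, has a median of -0.1 kcal/mol for that change, with eight of ten from -0.6 kcal/mol to +0.5 kcal/mol: this step lies inside that span. The class's median move, -0.1 kcal/mol, is small: what counts on a next step of this class computed alike is the allowance: the barrier at B3LYP-D3(BJ)/def2-SVP with the median added came within 0.6 kcal/mol of the barrier at B3LYP-D3(BJ)/def2-TZVP in eight of ten or more of these steps. On this step itself 17.7 kcal/mol with the median added gives 17.6 kcal/mol, 0.2 kcal/mol from the 17.8 kcal/mol at B3LYP-D3(BJ)/def2-TZVP: within that allowance; taken as it is, the barrier at B3LYP-D3(BJ)/def2-SVP misses that at B3LYP-D3(BJ)/def2-TZVP by 0.1 kcal/mol; this step is itself among the 110 steps counted.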